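Bonds to track in `C[c:6]1[n:2][n:9](-c2ccccc2Cl)[c:7](=O)[o:5]1>>C[C:6]#[N+:2][N-:9]c1ccccc1Cl.O=[C:7]=[O:5]`: C6-O5 and N9-C7 break, and no new bond joins atoms that start apart.

The step drawn here, read from left to right, is a loss of carbon dioxide from a 1,3,4-oxadiazol-2(3H)-one to a nitrile imine.

Left side, one molecule, `C[c:6]1[n:2][n:9](-c2ccccc2Cl)[c:7](=O)[o:5]1`: a five-membered ring of two nitrogens, two carbons and one oxygen. Going round it, C6 carries a methyl group and is bonded to N2 and O5; N2 is bonded to N9; N9 carries an aryl group and is bonded to C7; C7 carries an exocyclic oxygen by a double bond and is bonded to O5. The aryl group is a phenyl ring with chlorine on the carbon next to the one bonded to N9.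

Right side, two separate molecules. The first, `C[C:6]#[N+:2][N-:9]c1ccccc1Cl`, is an open chain with a positive formal charge on N2 and a negative one on N9. C6 ends with two neighbours, the methyl carbon and N2, and C6-N2, drawn double on the left, rises to a triple bond. N9 also ends with two neighbours, N2 and the aryl carbon. The second, `O=[C:7]=[O:5]`, is carbon dioxide, built from C7, O5 and the exocyclic oxygen. O5 leaves C6 and stays on C7, and C7-O5 rises to a double bond.

Each reaction energy is taken between the separate, relaxed molecules of the two sides; the geometries come from B3LYP-D3(BJ)/def2-SVP and stay the same at both levels; the energies are electronic, in the gas phase. From B3LYP-D3(BJ)/def2-SVP to B3LYP-D3(BJ)/def2-TZVP this step's reaction energy goes from 40.8 kcal/mol to 34.3 kcal/mol: the reaction energy shifts by -6.5 kcal/mol. Among the 111 steps counted for this class, the shift has a median of -7.5 kcal/mol, eight of ten from -7.9 kcal/mol to -6.9 kcal/mol; among those counted, this step lies over that span. Given a further step of the class, its reaction energy at B3LYP-D3(BJ)/def2-SVP less 7.5 kcal/mol stands for the one at B3LYP-D3(BJ)/def2-TZVP, give or take 0.6 kcal/mol (how far that span reaches from its median); that margin is on the change of level alone. On this step: 40.8 kcal/mol less 7.5 kcal/mol gives 33.3 kcal/mol, against 34.3 kcal/mol at B3LYP-D3(BJ)/def2-TZVP, a gap of 1.0 kcal/mol, outside the margin.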